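Which bonds have to be made and broken in `COC(C[C:3]1([O:2]C(C)C)[N:6]=[N:7]1)OC>>COC(C[C:3][O:2]C(C)C)OC.[N:6]#[N:7]`? C3-N6 and C3-N7 break, and the drawing has no new bond between separate atoms. As drawn, from left to right, this step is a loss of dinitrogen from a diazirine to a carbene. What is the reactant? You have `COC(C[C:3]1([O:2]C(C)C)[N:6]=[N:7]1)OC`, a three-membered ring of C3, N6 and N7 with a double bond between N6 and N7. Each nitrogen bears no substituent. C3 is the one carbon of the ring, and it carries two substituents outside it. One is O2, the oxygen of an isopropoxy group. The other is a methylene group, which leads on to a carbon bearing two methoxy groups. What is new on the right? The ring is gone, and N6 and N7 leave as a separate molecule, `N#N`, with a triple bond between them. The other product is `COC(C[C:3][O:2]C(C)C)OC`, in which C3 bears just two bonds, one to O2 and one to the methylene carbon. How many molecules do you have now? One has become two. The class here is one where one molecule passes through the saddle point; the barriers stand above the reactant at its lowest located minimum, and B3LYP-D3(BJ)/def2-SVP supplied energies, geometries and harmonic frequencies, for an ideal gas at 298.15 K and 1 atm. To reach a free energy of activation the electronic barrier is corrected for zero-point energy, for thermal enthalpy and, through minus the temperature times its change, for entropy. This step shows 26.2 kcal/mol as electronic barrier and 24.3 kcal/mol in free energy, hence a correction of -1.9 kcal/mol. By itself the entropy term is -0.3 kcal/mol: on one molecule's way to the saddle point, translation and nearly all rotation stay as they were. Among 106 steps of this class the correction runs from -3.0 kcal/mol to -1.3 kcal/mol in four cases of five, with -2.3 kcal/mol as its median; the step told here lies inside that range. Once 2.3 kcal/mol was taken off, the electronic barrier came within the margin, 1.0 kcal/mol, of the barrier in free energy in at least four of five counted steps; estimate a further step likewise. Here: 26.2 kcal/mol less 2.3 kcal/mol leaves 23.9 kcal/mol, against 24.3 kcal/mol computed: 0.4 kcal/mol apart, inside the margin.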